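`Fc1cc(F)cc(C[N+:1]([B-:8](F)(F)[CH2:3][CH:2]=[CH2:7])=[CH2:4])c1`

Let us start with what sits around the reacting atoms as drawn. N1 carries a benzyl group whose ring bears two fluorines, a double bond to the methylene carbon C4, and a bond to B8. B8 holds two fluorines and an allyl group, attached through C3, with C2 next along the chain and the terminal methylene carbon C7 beyond it. N1 bears the formal positive charge and B8 the formal negative one. We write the reaction as `Fc1cc(F)cc(C[N+:1]([B-:8](F)(F)[CH2:3][CH:2]=[CH2:7])=[CH2:4])c1>>Fc1cc(F)cc(C[N:1]([B:8](F)F)[CH2:4][CH2:7][CH:2]=[CH2:3])c1`.

The step drawn here, read from left to right, is a transfer of the allyl group from boron to the imine carbon within the adduct of an allylborane with an imine, over a ring of six, giving an aminoborane.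

Reading the two sides, we see that C7-C4 forms and C3-B8 breaks. In the same step, C7-C2 drops to a single bond, C2-C3 rises to a double bond, and N1-C4 drops to a single bond. In the product, neither N1 nor B8 carries a formal charge. At the saddle point, the reacting atoms form a ring of six atoms, in a boat shape.

The saddle point and the minima on both sides were optimised at B3LYP-D3(BJ)/def2-SVP, and every other level here is a single point on those structures. How high is the barrier at the geometry's own level? What do B3LYP/def2-SVP and ωB97X-D/def2-SVP give on the same structures? And how far does each stand from the first number?

The setting, unless another is named: electronic energy, B3LYP-D3(BJ)/def2-SVP, the gas phase, with a barrier measured from the reactant at its lowest located minimum. For the saddle point, the calculation gives a barrier of 11.4 kcal/mol in electronic energy above the reactant at its lowest located minimum at B3LYP-D3(BJ)/def2-SVP in the gas phase. Keeping those structures, we next have a barrier of 13.0 kcal/mol in electronic energy above the reactant at its lowest located minimum at B3LYP/def2-SVP//B3LYP-D3(BJ)/def2-SVP in the gas phase. The third level on our board brings a barrier of 14.0 kcal/mol in electronic energy above the reactant at its lowest located minimum at ωB97X-D/def2-SVP//B3LYP-D3(BJ)/def2-SVP in the gas phase.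

Now the reaction energies, in the same order of levels. Between the two ends of the step, we start from a reaction energy of -25.9 kcal/mol in electronic energy between the reactant and the product, each at its lowest located minimum at B3LYP-D3(BJ)/def2-SVP in the gas phase. Next on the board stands a reaction energy of -26.5 kcal/mol in electronic energy between the reactant and the product, each at its lowest located minimum at B3LYP/def2-SVP//B3LYP-D3(BJ)/def2-SVP in the gas phase. The third entry is a reaction energy of -28.4 kcal/mol in electronic energy between the reactant and the product, each at its lowest located minimum at ωB97X-D/def2-SVP//B3LYP-D3(BJ)/def2-SVP in the gas phase.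

We return to the barrier and set each single point beside the geometry's own level. Set against B3LYP-D3(BJ)/def2-SVP, B3LYP/def2-SVP//B3LYP-D3(BJ)/def2-SVP raises the barrier, counted from the reactant at its lowest located minimum, by 1.6 kcal/mol; both barriers are in electronic energy in the gas phase. For the remaining name on the board, set against B3LYP-D3(BJ)/def2-SVP, ωB97X-D/def2-SVP//B3LYP-D3(BJ)/def2-SVP raises the barrier, counted from the reactant at its lowest located minimum, by 2.6 kcal/mol; both barriers are in electronic energy in the gas phase.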